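`CO[C:6]1=[N:3][C@H:8](c2cccc(Cl)c2)[CH2:1]1`

The bonds I have to break and remake are C1-C8, C1-C6, N3-C8 and C6-N3, and they all sit in this reaction: `CO[C:6]1=[N:3][C@H:8](c2cccc(Cl)c2)[CH2:1]1>>CO[C:6](/[N:3]=[CH:8]/c1cccc(Cl)c1)=[CH2:1]`. As drawn, from left to right, this step is a four-electron ring opening of a 1-azetine.

Read as a starting material, `CO[C:6]1=[N:3][C@H:8](c2cccc(Cl)c2)[CH2:1]1` is a four-membered ring of three carbons and one nitrogen. Going round it, C6 is double-bonded to N3, N3 is single-bonded to C8, C8 is joined to C1, and C1 closes back onto C6. C6 has no hydrogen, and its remaining substituent is a methoxy group. C8 carries one hydrogen and an aryl ring, a phenyl with chlorine meta to the point of attachment, and it is the one stereocentre drawn in the molecule. C1 is a plain methylene with two hydrogens, and N3 carries nothing beyond its two ring bonds.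

The one bond lost outright is C1-C8, the ring bond between the methylene carbon and the benzylic carbon. C1-C6 rises to a double bond, N3-C8 rises to a double bond, and C6-N3 drops to a single bond. The product, `CO[C:6](/[N:3]=[CH:8]/c1cccc(Cl)c1)=[CH2:1]`, is an open chain with no ring left apart from the aryl group: C1 is now a terminal methylene, double-bonded to the methoxy-bearing C6, and C8 is an imine carbon with its stereocentre gone. As drawn, C6 and the aryl ring lie on opposite sides of N3-C8. Reactant and product are isomers, each hydrogen staying on the carbon it started on.

The geometries come from B3LYP-D3(BJ)/def2-SVP; the barriers, electronic energies in the gas phase, count from the reactant at its lowest located minimum. -1.1 kcal/mol: by so much this step's barrier moves from B3LYP-D3(BJ)/def2-SVP, 29.1 kcal/mol, to B3LYP-D3(BJ)/def2-TZVP, 28.0 kcal/mol. Its class, 328 steps computed alike, has a median of -1.3 kcal/mol for that change, with eight of ten from -1.7 kcal/mol to -0.7 kcal/mol: this step lies inside that span. Add the class's median to a barrier at B3LYP-D3(BJ)/def2-SVP: in eight of ten or more of these steps the sum lay within 0.6 kcal/mol of the barrier at B3LYP-D3(BJ)/def2-TZVP; on a next step of the class allow for as much. This step's own sum, 27.8 kcal/mol, misses its barrier at B3LYP-D3(BJ)/def2-TZVP by 0.2 kcal/mol: within the allowance.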